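`CO[C:3](=[O:8])[N-:5][N+:4]#[C:7]C#N`

A: Start with the groups. C7 carries a cyano group and is bonded to N4, O8 is the carbonyl oxygen on C3, and C3 also holds a methoxy group and N5. The step as drawn is `CO[C:3](=[O:8])[N-:5][N+:4]#[C:7]C#N>>CO[c:3]1[o:8][c:7](C#N)[n:4][n:5]1`.

B: What kind of step is that?

A: As drawn, from left to right, this step is a ring closure of an N-acyl nitrile imine to a 1,3,4-oxadiazole. The ring closes through the carbonyl oxygen of the alkoxycarbonyl group on nitrogen, not through that group's alkoxy oxygen.

B: Which bonds have to change?

A: C7-O8 forms. C3-O8 drops to a single bond, N5-C3 rises to a double bond, and C7-N4 drops from a triple to a double bond. The product holds a five-membered ring.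

B: Then the transition state. How long is the new bond there, and what length does it reach in the ring?

A: The optimised structure has C7-O8 at 2.15 Å at the transition state, and the ring has C7-O8 at 1.37 Å at the product end of the path.

B: How far has that bond come in terms of bond order?

A: Here the bond orders are of Wiberg's kind, in the IAO basis and the charges are IAO charges, at B3LYP-D3(BJ)/def2-SVP. The saddle point shows a bond order of 0.26 for C7-O8 at the transition state, and C7-O8 has made 23% of its change in bond order.

B: Where does that place it between reactant and product?

A: This is an early transition state.

B: And the bonds around the ring, N5-C3, C3-O8 and C7-N4, where do they stand?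

A: The same structure shows a bond order of 1.13 for N5-C3 at the transition state, a bond order of 1.57 for C3-O8 and a bond order of 2.01 for C7-N4.

B: What happens to the charges on the two closing atoms?

A: The calculation has C7 with a charge of 0.04 e at the reactant end of the path beside C7 with a charge of 0.13 e at the transition state. For the oxygen it has O8 with a charge of -0.47 e at the reactant end of the path beside O8 with a charge of -0.44 e at the transition state.

B: Is there an intermediate on the way?

A: The path runs in one stage.

B: How high is the climb?

A: Unless the sentence names something else, read every energy as free energy (low modes after Grimme, 1 M) at ωB97M-V/def2-TZVP on geometries from B3LYP-D3(BJ)/def2-SVP in the gas phase and every barrier as measured from the minimum at the reactant end of the path. The step needs a 9.8 kcal/mol barrier at ωB97M-V/def2-TZVP//B3LYP-D3(BJ)/def2-SVP in the gas phase, in free energy (low modes after Grimme, 1 M), above the minimum at the reactant end of the path.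

B: And where does the step end?

A: It ends with a reaction energy of -27.6 kcal/mol at ωB97M-V/def2-TZVP//B3LYP-D3(BJ)/def2-SVP in the gas phase, in free energy (low modes after Grimme, 1 M), between the minima at the two ends of the path.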